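`C[c:8]1[c:1](N)[cH:6][nH][c:7]1O`

Which bonds have to be made and broken among C1, C6, C7 and C8 in `C[c:8]1[c:1](N)[cH:6][nH][c:7]1O>>C[C:8]1=[C:1](N)[CH:6]2N[C:7]12O`? The steps of its class are taken from two public data sets and computed anew: those in which the same pattern of bonds between the same elements forms, breaks and changes in order.

What is the starting molecule? It is a substituted pyrrole, a five-membered ring that runs from the ring nitrogen to C7, C8, C1 and C6 and back to the nitrogen. The nitrogen carries a hydrogen, and no atom on either side of the step has a formal charge.

What sits at the reacting atoms? C7 bears a hydroxy group and C8 a methyl group. C1 bears an amino group and C6 a hydrogen. C7 and C6 are the two ring carbons attached to the nitrogen, and they have no bond to each other in the reactant.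

Which bonds change? One bond forms: the new bond C7-C6, across the ring. No bond breaks, and the step has one molecule on each side, made of the same atoms. Drawn with alternating bonds, the pyrrole has double bonds at C7-C8 and C1-C6, and a single bond at C1-C8. C7-C8 drops to a single bond. C1-C6 drops to a single bond. C1-C8 rises to a double bond.

What is new in the product? It has two fused rings that share C7-C6: a four-membered ring of carbon atoms holding the double bond, and a three-membered ring closed by the nitrogen. C7 now bears its hydroxy group on a carbon with four single bonds, and C6 its hydrogen.

On geometries from B3LYP-D3(BJ)/def2-SVP throughout: electronic energies in the gas phase, with barriers from the minimum at the reactant end of the path. 83.2 kcal/mol at M06-2X/def2-TZVP, 81.7 kcal/mol at ωB97M-V/def2-TZVP: this step's barrier moves by -1.5 kcal/mol between the two. Over 60 steps of the class, computed alike, that change has a median of -1.2 kcal/mol; its middle eight tenths run from -1.9 kcal/mol to -0.7 kcal/mol: this step lies inside that span. The barrier at M06-2X/def2-TZVP with the class's median added came within 0.7 kcal/mol of the barrier at ωB97M-V/def2-TZVP in eight of ten or more of these steps: allow for as much on a next step of the class. This step's own sum, 82.0 kcal/mol, misses its barrier at ωB97M-V/def2-TZVP by 0.3 kcal/mol: within the allowance; taken as it is, the barrier at M06-2X/def2-TZVP misses that at ωB97M-V/def2-TZVP by 1.5 kcal/mol; this step is one of the 60 steps counted.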